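Let us begin with what the forecaster could see, and what not. It had the two drawn structures, the list of bonds that change, the method and the medium. It had no number from any calculation. You are in the same position for a moment, so look at the reaction with me: `[CH2-][N:8](C(O)=[C:3]=[OH+])[CH2:1]C>>C=[N:8]/C(O)=[C:3](/O)[CH2:1]C`.

What can you read off the drawing? The reactant `[CH2-][N:8]([CH2:1]C)C(O)=[C:3]=[OH+]` carries two formal charges, a negative one on the methylene carbon attached to N8 and a positive one on the oxygen attached to C3. The product `C=[N:8]/C(O)=[C:3](/O)[CH2:1]C` carries none. The ethyl group is bonded to N8 through C1 in the reactant and to C3 through C1 in the product. So C1-N8 breaks and C1-C3 forms. N8 and C3 are both bonded to the carbon that bears the hydroxyl group, so the reacting atoms close a ring of four atoms at the transition state.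

How did the forecaster reason from there? The forecaster reasoned that the negative carbon would push its lone pair toward nitrogen and so expel the ethyl carbon. It reasoned that the carbon next to the positive oxygen would pull that ethyl carbon in. The forecaster thought that a shift of a saturated carbon between two centres should normally be costly, but it expected the push and the pull to bring that cost down. The forecaster argued that the cancelling of both charges should release much energy, and it expected an early transition state on that ground. It pictured the breaking bond as only a little stretched, and it expected the forming bond to be still long.

Now the calculation. What does the geometry of the saddle point look like? The calculation gives lengths of 2.42 Å for C1-C3 and 2.14 Å for C1-N8 at the transition state. To say how far each bond has come you need a convention: bond orders are Wiberg bond orders in the IAO basis and charges are IAO charges, at B3LYP-D3(BJ)/def2-SVP on the data set's geometries. The calculation then gives a C1-C3 bond order of 0.40 at the transition state and a C1-N8 bond order of 0.36. On how far each has come: C1-C3 stands at 38% of its change in bond order, and C1-N8 stands at 62% of its change in bond order. On the two bonds as a pair: on average the two forming and breaking bonds stand at 50% of their change in bond order.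

How high is the saddle point? A word on conventions is due here: energies are given in electronic energy at B3LYP-D3/TZVP in the gas phase, unless something else is named, and a barrier is counted from the reactant as the data set optimised it on its own. The energies are the RGD1 data set's own, at B3LYP-D3/TZVP; the set assigned the saddle point to this reaction with a trained classifier and reports no path followed from it at a DFT level; bond orders and charges are ours, at B3LYP-D3(BJ)/def2-SVP on the data set's geometries. The calculation gives a barrier of 47.4 kcal/mol in electronic energy at B3LYP-D3/TZVP in the gas phase (above the reactant as the data set optimised it on its own). For the two sides it gives a reaction energy of -53.4 kcal/mol in electronic energy at B3LYP-D3/TZVP in the gas phase (between the molecules of the two sides, each as the data set optimised it on its own). For the way back it gives a reverse barrier of 100.8 kcal/mol in electronic energy at B3LYP-D3/TZVP in the gas phase (above the product as the data set optimised it on its own).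

Now the verdicts, one guess at a time. On the height: the blind forecast of 17.0 kcal/mol for the barrier in electronic energy at B3LYP-D3/TZVP in the gas phase (above the reactant as the data set optimised it on its own) came out 30.4 kcal/mol too low. On the position of the saddle point: the blind forecast that the transition state would be early does not hold: the saddle point is central. On the forming bond: the blind forecast of 2.20 Å for C1-C3 at the transition state came out 0.22 Å too short. On the breaking bond: the forecast of 1.95 Å for C1-N8 came out 0.19 Å too short.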